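`[H]/N=C\[NH:5][CH2:2][NH:7][C:3]#N`

Four atoms make up the ring at the saddle point of this step, C2, N5, C3 and N7, in the reaction `[H]/N=C\[NH:5][CH2:2][NH:7][C:3]#N>>[NH:7]=[CH2:2].[H]/N=C\[NH:5][C:3]#N`. A carbon-nitrogen bond forms, two carbon-nitrogen bonds break and a carbon-nitrogen single bond becomes a double bond: this step and the other members of its class, steps that start from one molecule, taken from a public data set and computed anew, share this pattern of bonds. Membership goes by the changing bonds and by which of them share an atom, not by what else the molecule bears; the largest member has 10 non-hydrogen atoms. The reactant is an open chain. At one end stands a carbon that carries one hydrogen, holds a double bond to a nitrogen bearing one hydrogen, and is joined by a single bond to N5. N5 carries one hydrogen and is bonded on to C2, a methylene carbon with two hydrogens. C2 is bonded to N7, which also carries one hydrogen. The other end of the chain is the cyano group, attached to N7 through its carbon, C3, which holds a triple bond to an unlabelled nitrogen. In this step N7-C3 breaks, N5-C3 forms and C2-N5 breaks, and C2-N7 rises to a double bond. Two molecules come out. One is methanimine, where C2 and N7 share the new double bond, with two hydrogens on C2 and one on N7. The other is an open chain in which the new N5-C3 bond puts the cyano group on N5, beside the hydrogen of N5 and the imine carbon. The two barriers told here count from the minimum at the reactant end of the path; in this class one molecule passes through the saddle point; all at B3LYP-D3(BJ)/def2-SVP in the gas phase, the geometries and harmonic frequencies too. To the electronic barrier is added the change in zero-point energy, the energy that a molecule's vibrations keep even at absolute zero. In electronic energy the barrier is 78.2 kcal/mol, with zero-point energy 75.9 kcal/mol: this step's correction comes to -2.3 kcal/mol. Among 156 steps of this class the correction runs from -3.6 kcal/mol to -1.6 kcal/mol in four cases of five, with -2.5 kcal/mol as its median; the step told here lies inside that range. For a further step of the class: its electronic barrier less 2.5 kcal/mol, margin 1.1 kcal/mol: enough in at least four of five counted steps. What the median correction gives here, 75.7 kcal/mol, misses the computed 75.9 kcal/mol by 0.2 kcal/mol: inside the margin.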